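Bonds to break and bonds to build up, by atom label, all read off this drawn reaction: `c1ccc(C[n:4]2[n:1][n:3][c:5](-c3ccccc3)[n:2]2)cc1>>c1ccc(C[N-:4][N+:2]#[C:5]c2ccccc2)cc1.[N:1]#[N:3]`. The step drawn here, read from left to right, is a loss of dinitrogen from a 2,5-disubstituted tetrazole to a nitrile imine.

The reactant, `c1ccc(C[n:4]2[n:1][n:3][c:5](-c3ccccc3)[n:2]2)cc1`, holds a five-membered ring of four nitrogens and one carbon. Going round the ring, the atoms run N4, N1, N3, C5, N2 and back to N4. N4 bears a benzyl group through its methylene carbon. C5 bears a phenyl group directly. N1, N2 and N3 carry no substituent. The two substituted ring atoms, N4 and C5, have N2 between them on one side and the pair N1 and N3 on the other. The reactant is drawn neutral, with no formal charges.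

Two ring bonds break: C5-N3 and N4-N1. Those two cuts lift the pair N1 and N3 out of the ring as one unit, still bonded to each other, and leave N4, N2 and C5 as an open chain. The benzene rings of the benzyl and phenyl groups are drawn the same on both sides. Nothing is added and no bond to hydrogen changes: one molecule gives two.

What is new on the product side: N1-N3 rises to a triple bond, giving the dinitrogen molecule `N#N`. The other product is `[C:5](#[N+:2][N-:4]Cc1ccccc1)c1ccccc1`. In it, C5-N2 rises to a triple bond, N2 now bears a formal positive charge, and N4 bears a formal negative charge beside its benzyl group. Those two charges cancel, and this product is neutral overall.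

Electronic energies in the gas phase, barriers from the reactant at its lowest located minimum; both levels on geometries from B3LYP-D3(BJ)/def2-SVP. This step's barrier reads 44.1 kcal/mol at B3LYP/def2-SVP and 42.9 kcal/mol at B3LYP-D3(BJ)/def2-SVP, a move by -1.2 kcal/mol. The class's own record, 171 steps computed alike: a median move of -0.1 kcal/mol, eight of ten from -0.6 kcal/mol to +0.2 kcal/mol: this step lies under the lower end of that span. Between B3LYP/def2-SVP and B3LYP-D3(BJ)/def2-SVP the class's median move is small, -0.1 kcal/mol: on a next step of this class computed alike it is the allowance that counts: 0.5 kcal/mol around the barrier at B3LYP/def2-SVP with the median added, as in eight of ten or more of these steps. This step's own sum, 44.0 kcal/mol, misses its barrier at B3LYP-D3(BJ)/def2-SVP by 1.1 kcal/mol: more than the allowance; with nothing added the two barriers lie 1.2 kcal/mol apart; this step is itself among the 171 steps counted.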